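At the reactant end stand two molecules, and the step as drawn runs `CC(=O)[N-:8]/[N+:4](C)=[N:9]/C.FC[C:1]#[CH:6]>>CC(=O)[N:8]1[N:4](C)[N:9](C)[C:1](CF)=[CH:6]1`. The step drawn here, read from left to right, is a 1,3-dipolar cycloaddition of an azimine to an alkyne.

The left-hand molecule is a chain of three nitrogens. N4 stands in the middle, carries a methyl group and a formal positive charge, and is joined to N8 and to N9. N8 carries the acetyl group and a formal negative charge. N9 carries the other methyl group and is drawn with a double bond to N4. The other molecule is a terminal alkyne: C6 bears the hydrogen, C1 bears the fluoromethyl group, and a triple bond joins the two carbons.

Reading across the arrow, two bonds form: N9-C1 and N8-C6. Each nitrogen end of the chain takes one carbon of the alkyne, so a ring of five atoms closes, made of N8, N4, N9, C1 and C6. N9-N4 drops to a single bond. C1-C6 is drawn double on the right-hand side, with the fluoromethyl group still on C1 and the hydrogen still on C6. The acetyl group stays on N8, and each methyl group stays on its nitrogen. In the drawn ring all three nitrogens are neutral, and the formal charges of the chain are gone.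

The level is B3LYP-D3(BJ)/def2-SVP in the gas phase and the energies are given in electronic energy, unless something else is named; a barrier is counted from the complex of the two partners. The bond orders are of Wiberg's kind, in the IAO basis.

How far is N9 from C1, and N8 from C6, near the start of the stretch in which the bonds change? At 3% of the stretch of the path in which the bonds change the electronic energy at B3LYP-D3(BJ)/def2-SVP in the gas phase is 7.4 kcal/mol above the complex of the two partners, with N9-C1 at 2.65 Å (bond order 0.06), N8-C6 at 2.57 Å (0.07).

The path has a single stage. At the transition state, N8, N4, N9, C1 and C6 form a ring of five atoms. Where on the path does this transition state lie? The transition state comes at 42% of the stretch of the path in which the bonds change. Judged by how far the bond changes have come at the transition state, 30% on average (under 40% early, over 60% late), the transition state is early; the per cent of the stretch says where it lies on the way, which is another measure.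

How high does the transition state stand? The calculation finds a barrier in electronic energy above the complex of the two partners at B3LYP-D3(BJ)/def2-SVP in the gas phase that comes to 14.3 kcal/mol. Beside it stands a barrier in electronic energy above the complex of the two partners at ωB97M-V/def2-TZVP//B3LYP-D3(BJ)/def2-SVP in the gas phase that comes to 17.2 kcal/mol.

How long are N9-C1 and N8-C6 toward the close of the stretch, and what bond orders do they carry? At 98% of the stretch of the path in which the bonds change the electronic energy at B3LYP-D3(BJ)/def2-SVP in the gas phase is 32.3 kcal/mol below the complex of the two partners, with N9-C1 at 1.48 Å (bond order 1.05), N8-C6 at 1.49 Å (0.97). At 98% of that stretch the path is not yet at its end: the energy there lies 17.0 kcal/mol above the minimum at the product end of the path. The step has a reaction energy in electronic energy between the minima at the two ends of the path at B3LYP-D3(BJ)/def2-SVP in the gas phase that comes to -49.3 kcal/mol.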